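What stands on the reacting atoms? The drawing answers that: `COC(=O)[C:6](C)=[N+:2]=[N-:1].C1COC([C:5]#[CH:9])O1>>COC(=O)[C@@:6]1(C)[N:2]=[N:1][C:5](C2OCCO2)=[CH:9]1`. C6 carries a methyl group and the ester group, and it is bonded to N2, which is bonded to the terminal N1. C5 carries a saturated ring with two oxygens, and C9 carries one hydrogen. As drawn, from left to right, this step is a 1,3-dipolar cycloaddition of a diazo compound to an alkyne. Two bonds form, C6-C9 and N1-C5, and they close a ring of five atoms. C6-N2 drops to a single bond, and C9-C5 is drawn as a triple bond on the left and a double bond on the right.

How hard should that be? The forecaster reasoned that an alkyne would be a somewhat less reactive partner than an activated alkene. It also reasoned that two groups on the diazo carbon would add resistance. The forecaster judged that the methyl group on C6 would add a cost at the new C6-C9 bond. The forecaster concluded that these costs would set the height of the climb above the complex. What should the step release? The forecaster argued that two sigma bonds would replace two pi bonds. It reasoned that the diazo group would start high in energy and that the new five-membered ring would pay no penalty. The forecaster concluded that the step should run strongly downhill.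

A height means something only with its convention attached. Unless the sentence names something else, read every energy as electronic energy at ωB97M-V/def2-TZVP on geometries from B3LYP-D3(BJ)/def2-SVP in the gas phase and every barrier as measured from the complex of the two partners. For the climb itself, the calculation finds a barrier of 20.9 kcal/mol at ωB97M-V/def2-TZVP//B3LYP-D3(BJ)/def2-SVP in the gas phase, in electronic energy, above the complex of the two partners. The blind forecast of 20.0 kcal/mol for the barrier in electronic energy above the complex of the two partners at ωB97M-V/def2-TZVP//B3LYP-D3(BJ)/def2-SVP in the gas phase proved 0.9 kcal/mol too low, which counts as a hit.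

That figure is bare electronic energy, and a sceptic asks what each further term does to it. With the vibrational zero included, the calculation arrives at a barrier of 21.0 kcal/mol at ωB97M-V/def2-TZVP//B3LYP-D3(BJ)/def2-SVP in the gas phase, in electronic energy with zero-point energy, above the complex of the two partners. The enthalpy version is a barrier of 19.9 kcal/mol at ωB97M-V/def2-TZVP//B3LYP-D3(BJ)/def2-SVP in the gas phase, in enthalpy, above the complex of the two partners. Next comes a barrier of 23.2 kcal/mol at ωB97M-V/def2-TZVP//B3LYP-D3(BJ)/def2-SVP in the gas phase, in free energy (harmonic, 1 atm), above the complex of the two partners. The standard state of a free energy for a dissolved species is the fixed concentration at which that species is taken to stand. Changing the state brings a barrier of 23.2 kcal/mol at ωB97M-V/def2-TZVP//B3LYP-D3(BJ)/def2-SVP in the gas phase, in free energy (harmonic, 1 M), above the complex of the two partners. What of the low modes? Their treatment yields a barrier of 22.2 kcal/mol at ωB97M-V/def2-TZVP//B3LYP-D3(BJ)/def2-SVP in the gas phase, in free energy (low modes after Grimme, 1 atm), above the complex of the two partners. Changing the state once more brings a barrier of 22.2 kcal/mol at ωB97M-V/def2-TZVP//B3LYP-D3(BJ)/def2-SVP in the gas phase, in free energy (low modes after Grimme, 1 M), above the complex of the two partners.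

Does the height depend on the method, with the geometries left alone? The barrier in electronic energy above the complex of the two partners in the gas phase, always with the saddle point and the minima on both sides as optimised at B3LYP-D3(BJ)/def2-SVP, comes to 20.2 kcal/mol at B3LYP-D3(BJ)/def2-SVP, 18.5 kcal/mol at PBE0-D3(BJ)/def2-SVP, 22.1 kcal/mol at ωB97X-D/6-311+G(d,p), 23.0 kcal/mol at ωB97X-D/def2-TZVP and 20.9 kcal/mol at ωB97M-V/def2-TZVP. Set against the geometry's own level, from B3LYP-D3(BJ)/def2-SVP to PBE0-D3(BJ)/def2-SVP//B3LYP-D3(BJ)/def2-SVP the barrier, counted from the complex of the two partners, falls by 1.7 kcal/mol; both barriers are in electronic energy in the gas phase. Next, from B3LYP-D3(BJ)/def2-SVP to ωB97X-D/6-311+G(d,p)//B3LYP-D3(BJ)/def2-SVP the barrier, counted from the complex of the two partners, rises by 1.9 kcal/mol; both barriers are in electronic energy in the gas phase. The third comparison runs the same way: from B3LYP-D3(BJ)/def2-SVP to ωB97X-D/def2-TZVP//B3LYP-D3(BJ)/def2-SVP the barrier, counted from the complex of the two partners, rises by 2.8 kcal/mol; both barriers are in electronic energy in the gas phase.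

Does a continuum around the molecules change the answer? The barrier, counted from the complex of the two partners, moves by 0.5 kcal/mol on the way from the gas phase into a conductor-like polarizable continuum model of acetonitrile, at B3LYP-D3(BJ)/def2-SVP, in electronic energy: the two values count as about the same. With the second model, the barrier, counted from the complex of the two partners, moves by 0.8 kcal/mol on the way from the gas phase into the SMD (solvation model based on density) continuum model of acetonitrile, at B3LYP-D3(BJ)/def2-SVP, in electronic energy: the two values count as about the same. For the other solvent, the barrier, counted from the complex of the two partners, moves by 0.2 kcal/mol on the way from the gas phase into a conductor-like polarizable continuum model of toluene, at B3LYP-D3(BJ)/def2-SVP, in electronic energy: the two values count as about the same. Its second model adds this: the barrier, counted from the complex of the two partners, moves by 0.5 kcal/mol on the way from the gas phase into the SMD (solvation model based on density) continuum model of toluene, at B3LYP-D3(BJ)/def2-SVP, in electronic energy: the two values count as about the same.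

Where does the step lead once the ring has closed? The calculation reaches a reaction energy of -41.0 kcal/mol at B3LYP-D3(BJ)/def2-SVP in the gas phase, in electronic energy, between the minima at the two ends of the path. A second evaluation returns a reaction energy of -46.4 kcal/mol at ωB97M-V/def2-TZVP//B3LYP-D3(BJ)/def2-SVP in the gas phase, in electronic energy, between the minima at the two ends of the path. The blind forecast of -45.0 kcal/mol for the reaction energy in electronic energy between the minima at the two ends of the path at ωB97M-V/def2-TZVP//B3LYP-D3(BJ)/def2-SVP in the gas phase proved 1.4 kcal/mol too high, which counts as a hit.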